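The ethyl member is `CC[C:3]#[N+:7][CH2-:2].FC(F)(F)[CH:1]=[CH2:5]>>CC[C:3]1=[N:7][CH2:2][CH2:5][C@@H:1]1C(F)(F)F` and the 4-fluorophenyl member is `Fc1ccc([C:3]#[N+:7][CH2-:2])cc1.FC(F)(F)[CH:1]=[CH2:5]>>Fc1ccc([C:3]2=[N:7][CH2:2][CH2:5][C@H:1]2C(F)(F)F)cc1`.

One class holds both reactions shown: taken from left to right as drawn, either one is a 1,3-dipolar cycloaddition of a nitrile ylide to an alkene.

Both reactions share their alkene, which carries a trifluoromethyl group on C1 and has C5 as its methylene carbon, and both share the chain of the nitrile ylide, in which C2 is bonded to N7 and N7 to C3. The left-hand side of each reaction holds two separate molecules: the ylide, with a formal negative charge on C2 and a formal positive charge on N7, and the alkene, in which C1-C5 is a double bond. The right-hand side of each reaction is one molecule with no formal charges, a five-membered ring of one nitrogen atom and four carbon atoms. Two bonds are new on the right-hand side, for the ethyl member and the 4-fluorophenyl member alike: C3-C1 forms, joining the ylide to the alkene carbon that bears the trifluoromethyl group, and C2-C5 forms, joining the two methylene carbons. C1-C5 drops to a single bond, and the carbon-nitrogen triple bond of the ylide is a carbon-nitrogen double bond in the ring. The changed group stands on C3, an atom whose bonds change, on both sides: an ethyl group in the ethyl member, and in the 4-fluorophenyl member an aryl ring bonded through the carbon opposite the fluorine. On the left-hand side C3 is the carbon of the triple bond; on the right-hand side it is the ring carbon of the double bond, bonded to C1.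

The four reaction energies are computed at B3LYP-D3(BJ)/def2-SVP for the gas phase; reaction energies are ranked with their signs, the more negative being the lower, and not ranked at 1.0 kcal/mol or less apart; a reaction energy is, for both members, the difference between the separate, relaxed molecules of the two sides, left-hand side subtracted from right-hand side; the same structures, optimised at B3LYP-D3(BJ)/def2-SVP, are used for both kinds of energy, and the harmonic frequencies come from that level; free energy is meant at 298.15 K, with each molecule as an ideal gas at 1 atm; two molecules end as one in both reactions: translation and rotation are given up for vibration, a loss of entropy that the free energy counts and the electronic energy does not.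

The reaction energies in electronic energy are -75.8 kcal/mol (the ethyl member) and -75.0 kcal/mol (the 4-fluorophenyl member): a difference of 0.8 kcal/mol, too close to call.

In free energy, -56.0 kcal/mol is computed as the reaction energy of the ethyl member, -54.7 kcal/mol as that of the 4-fluorophenyl member: the ethyl member is lower in reaction energy by 1.3 kcal/mol.

The difference, the 4-fluorophenyl member's reaction energy less the ethyl member's, is itself a reaction energy: that of a formal exchange, the 4-fluorophenyl member's reaction run forwards and the ethyl member's run backwards.

The ethyl member's reaction energy shifts by +19.8 kcal/mol between electronic energy and free energy; the 4-fluorophenyl member's shifts by +20.3 kcal/mol; that takes the difference from +0.8 kcal/mol to +1.3 kcal/mol: a change of 0.5 kcal/mol.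

Within the class (328 counted pairs from 315 reactions), by size, reaction energies shift by 19.5 kcal/mol in the median and differences change by 0.5 kcal/mol; eight in ten differences change by no more than 0.9 kcal/mol; a lower member can be named in electronic energy in 225 pairs: in free energy the same member is lower in 198, the other in none, and the call is too close in 27; this pair was itself counted for the class.

Given a further pair from this class, the difference in electronic energy serves as the estimate in free energy, to within 0.9 kcal/mol eight times out of ten; of the 225 ranked pairs the ranking survives in 198; single reaction energies are shifted at least twice as much, 19.5 kcal/mol against 0.5 kcal/mol in the median; whether the harmonic treatment is right in itself, these counts do not say.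

This pair: a change of 0.5 kcal/mol in the difference, within the 0.9 kcal/mol that covers eight pairs in ten; no ranking can be given in electronic energy; in free energy the ethyl member is the lower.

How often such an estimate holds was counted on some computed cases of the class; for further cases it may hold less often.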